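Every bond and every label stays in place on both sides of this step, and a single drawing serves for start and end: `c1cccc(F)c1Cn1c(cc(-c2[n:2][c:3](c(cn2)F)[N:6]2[C@H:1]([CH2:9][CH2:5][CH2:4][CH2:7]2)[C:8](O)=O)n1)-c1nocc1`. We read the moving part off the saturated ring: C1, C9, C5, C4, C7 and N6 all travel, with C8 on C1 and the fluoropyrimidine ring on N6 through C3. The step is a piperidine ring passing out of its chair. The chair is the one in which C8 on C1 is axial. Whether this chair is the lower of the two was not computed. Energies and geometries stem from OrbMol v2, which is a neural network potential. The ring sets out as a chair and ends as a twist-boat.

The forecaster began at N6, where the electron-poor fluoropyrimidine ring drew on the lone pair and left the nitrogen nearly flat, which kept C8 axial and clear of the aryl plane. The forecaster then took a plain saturated ring as a yardstick and reasoned that a flattened N6 already carried part of the torsional distortion, so both the barrier and the twist-boat ought to come down slightly. Against that, the forecaster weighed the eclipsing forced along C9-C5 and C5-C4 in the transition region. Turning about N6-C3 was judged costly in conjugation, so the aryl group was kept roughly in the nitrogen plane, and the fluorine's pressure on the C7 hydrogens was thought to change little along the path. The twist-boat, the forecaster reasoned, held C8 pseudo-axial, kept most of the acid-to-ring contact, and perhaps even eased contacts between C8 and the ring hydrogens. The forecaster committed to a barrier slightly below the plain ring value and a moderately uphill end.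

Now we turn to what the calculation gives. The zero is the first minimum, with gas-phase electronic energy, unless noted. We locate a saddle point 6.9 kcal/mol above the start in electronic energy, and we read a barrier of 7.3 kcal/mol in free energy at 298 K, low modes treated after Grimme. The barrier belongs to a single starting conformer. The forecast of 9.5 kcal/mol for the barrier in electronic energy was 2.6 kcal/mol too high. The end lies 3.2 kcal/mol above the start in electronic energy. In free energy at 298 K the end lies at 3.3 kcal/mol against the start. We count 3.7 kcal/mol in electronic energy for the reverse step. On end minus start in electronic energy the forecaster named 4.2 kcal/mol, which is 1.0 kcal/mol too high. We follow the geometry along the path. The total of the bond angles around N6 reads 360° at the top, against about 350° in the chair and about 360° in the twist-boat. In the chair the total pucker of the ring is 0.55 Å, at the top 0.61 Å, in the twist-boat 0.72 Å. The twist about N6-C3 (zero when flat) is about 10° at the top. The potential was built to copy ωB97M-V with def2-TZVPD. We step back from the board with C1 through N6 still labelled. Other ways out of this chair, and the other chair, were not computed.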